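The forecaster thought of a thermal ring closure, a ketene and an aldehyde joining into a four-membered lactone. A sceptic starts by asking what the drawings themselves settle. Partner A is `CC(C)(C)[CH:4]=[C:3]=O`, which bears C3 and C4, and partner B is `CC(C)[CH:9]=[O:7]`, which bears O7 and C9. In the drawn product, C3 carries the carbonyl group of the ring, O7 links C3 to C9, C4 bears the tert-butyl group and C9 bears the isopropyl group. Two bonds form, C4-C9 and C3-O7.

What can be said of the saddle point from these drawings alone? The forecaster expected the approach of O7 to C3 to be the dominant event, and it reasoned that C4-C9 would still be long at the transition state. It expected C3-O7 to be well along by then. The forecaster argued that the tert-butyl group on C4 should make the carbon-carbon bond lag even further. The forecaster reasoned that both partners would have to react with no Lewis acid to activate them, and it argued that entropy lost in organising them would add to the electronic cost. The forecaster concluded that one bond nearly made beside one barely begun would still make the transition state central.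

Three things have to be known now: the two lengths, the height of the climb and the look of the saddle point. What does C4-C9 measure, and against what reference? The finished ring has a C4-C9 distance of 1.54 Å at the product end of the path. The optimised structure has a C4-C9 distance of 2.37 Å at the transition state, and the forecast of 2.40 Å for C4-C9 came out 0.03 Å too long, which counts as a hit.

The same two questions apply to C3-O7. Its reference is a C3-O7 distance of 1.36 Å at the product end of the path. The saddle point brings a C3-O7 distance of 1.75 Å at the transition state. The forecast of 1.85 Å for C3-O7 came out 0.10 Å too long, which counts as a hit.

A height means nothing until its terms are fixed, and here they are: barriers are counted from the complex of the two partners; unless something else is named they are given in free energy (harmonic, 1 atm), in the gas phase, at ωB97M-V/def2-TZVP//B3LYP-D3(BJ)/def2-SVP. What does it cost to bring the two molecules into the shape of the saddle point, and what do they pay back? The 20.5 kcal/mol of electronic energy to distort partner A, the 6.9 kcal/mol of electronic energy to distort partner B and the electronic interaction energy of -8.6 kcal/mol between them add up to the barrier of 18.8 kcal/mol in electronic energy above the separated molecules at B3LYP-D3(BJ)/def2-SVP in the gas phase. How high, then, is the climb that counts here? The calculation arrives at a barrier of 30.8 kcal/mol in free energy (harmonic, 1 atm) above the complex of the two partners at ωB97M-V/def2-TZVP//B3LYP-D3(BJ)/def2-SVP in the gas phase. The blind forecast of 33.0 kcal/mol for the barrier in free energy (harmonic, 1 atm) above the complex of the two partners at ωB97M-V/def2-TZVP//B3LYP-D3(BJ)/def2-SVP in the gas phase came out 2.2 kcal/mol too high.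

What waits at the end of the path? There stands a reaction energy in free energy (harmonic, 1 atm) between the minima at the two ends of the path at ωB97M-V/def2-TZVP//B3LYP-D3(BJ)/def2-SVP in the gas phase that comes to -22.7 kcal/mol.

Which orbitals face each other across the two molecules? Partner A has the HOMO of partner A at -6.2 eV at B3LYP-D3(BJ)/def2-SVP and the LUMO of partner A at -1.0 eV at B3LYP-D3(BJ)/def2-SVP. Partner B has the HOMO of partner B at -6.9 eV at B3LYP-D3(BJ)/def2-SVP and the LUMO of partner B at -0.7 eV at B3LYP-D3(BJ)/def2-SVP. Which pairing is the closer one? The gap from the HOMO of partner B to the LUMO of partner A at B3LYP-D3(BJ)/def2-SVP, 5.9 eV, is larger than the gap from the HOMO of partner A to the LUMO of partner B at B3LYP-D3(BJ)/def2-SVP, 5.5 eV.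

The look of the saddle point needs a definition too: by bond order is meant the Wiberg bond order in the IAO basis, by charge the IAO charge, at B3LYP-D3(BJ)/def2-SVP. Does charge pass between the molecules? Partner A has taken up 0.04 e of charge at the transition state, and partner B has given up 0.04 e of charge at the transition state. What do the two new bonds show at this point? The calculation has a C4-C9 bond order of 0.30 at the transition state and a C3-O7 bond order of 0.47. Measured against the whole path, C4-C9 has made 30% of its change in bond order, and C3-O7 has made 44% of its change in bond order. For the pair, the two forming bonds have made 37% of their change in bond order on average. The blind forecast that the transition state would be central does not hold: the saddle point is early.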